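Take the ring of atoms at the saddle point, in which the bonds change, and start from the drawing: `COC[N:5]=[N+:2]=[N-:3].COC[C:6](C)=[CH2:1]>>COC[N:5]1[N:2]=[N:3][CH2:1][C@@:6]1(C)COC`. At the saddle point the reacting atoms N5, N2, N3, C1 and C6 form a ring of five atoms. The step drawn here, read from left to right, is a 1,3-dipolar cycloaddition of an azide to an alkene.

What can the drawing itself tell a careful reader? N5 carries a methoxymethyl group and stands at one end of the azide, and N3 stands at the other end. C1 is the methylene end of the alkene, and C6 carries a methyl group and a methoxymethyl group. Two bonds form, N5-C6 and N3-C1. N5-N2 drops to a single bond, and C6-C1 drops to a single bond.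

An energy is another matter, and the drawing holds none. Which structures stand behind the energies? The saddle point and the minima on both sides were optimised at B3LYP-D3(BJ)/def2-SVP, and every other level named here is a single point on those structures. For the energies, here the level is B3LYP-D3(BJ)/def2-SVP in the gas phase, energies are told in electronic energy and a barrier is measured from the separated molecules, save where something else is named.

Three things have to be known. How far does the barrier shift at each other level? What is the barrier at each level? And what separates the relaxed molecules of the two sides at each level?

Begin with the level that changes both the functional and the basis set. Set against B3LYP-D3(BJ)/def2-SVP, M06-2X/6-311+G(d,p)//B3LYP-D3(BJ)/def2-SVP raises the barrier, counted from the separated molecules, by 5.7 kcal/mol; both barriers are in electronic energy in the gas phase. Does a change of functional alone, on the basis set of the geometry, move the number? Set against B3LYP-D3(BJ)/def2-SVP, PBE0-D3(BJ)/def2-SVP//B3LYP-D3(BJ)/def2-SVP moves the barrier, counted from the separated molecules, by 0.1 kcal/mol: the two values count as about the same; both barriers are in electronic energy in the gas phase. And a change of basis set within that same functional? Set against B3LYP-D3(BJ)/def2-SVP, PBE0-D3(BJ)/def2-TZVP//B3LYP-D3(BJ)/def2-SVP raises the barrier, counted from the separated molecules, by 3.7 kcal/mol; both barriers are in electronic energy in the gas phase. One further functional remains, again on the basis set of the geometry. Set against B3LYP-D3(BJ)/def2-SVP, ωB97X-D/def2-SVP//B3LYP-D3(BJ)/def2-SVP raises the barrier, counted from the separated molecules, by 3.8 kcal/mol; both barriers are in electronic energy in the gas phase.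

Those are differences alone, and a sceptic asks for the barriers themselves. One set of structures, the saddle point and the minima on both sides as optimised at B3LYP-D3(BJ)/def2-SVP, gives a barrier in electronic energy above the separated molecules in the gas phase of 14.0 kcal/mol at B3LYP-D3(BJ)/def2-SVP, 19.7 kcal/mol at M06-2X/6-311+G(d,p), 13.9 kcal/mol at PBE0-D3(BJ)/def2-SVP, 17.7 kcal/mol at PBE0-D3(BJ)/def2-TZVP and 17.8 kcal/mol at ωB97X-D/def2-SVP.

What remains is the energy between the two sides, asked for in the same order of levels. The calculation arrives at a -32.5 kcal/mol reaction energy in electronic energy between the separate, relaxed molecules of the two sides at B3LYP-D3(BJ)/def2-SVP in the gas phase. Next stands a -35.3 kcal/mol reaction energy in electronic energy between the separate, relaxed molecules of the two sides at M06-2X/6-311+G(d,p)//B3LYP-D3(BJ)/def2-SVP in the gas phase. Then come a -39.9 kcal/mol reaction energy in electronic energy between the separate, relaxed molecules of the two sides at PBE0-D3(BJ)/def2-SVP//B3LYP-D3(BJ)/def2-SVP in the gas phase and a -32.6 kcal/mol reaction energy in electronic energy between the separate, relaxed molecules of the two sides at PBE0-D3(BJ)/def2-TZVP//B3LYP-D3(BJ)/def2-SVP in the gas phase. The series closes with a -39.4 kcal/mol reaction energy in electronic energy between the separate, relaxed molecules of the two sides at ωB97X-D/def2-SVP//B3LYP-D3(BJ)/def2-SVP in the gas phase.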